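`C[C:9](C)=[N+:7](c1ccc(Cl)cc1)[BH3-:4]`

Read the groups off the drawing, and you have two methyl groups on C9, a para-chlorophenyl ring on N7 and three hydrogens on B4, H4 among them: `C[C:9](C)=[N+:7](c1ccc(Cl)cc1)[BH3-:4]>>C[CH:9](C)[N:7](c1ccc(Cl)cc1)[BH2:4]`. As drawn, from left to right, this step is a hydride shift from boron to carbon in the Lewis adduct of a borane and an imine. The step starts from the Lewis adduct of the borane and the imine, and the B-N bond stays; the saddle point and the path are computed here for that adduct alone, in the gas phase.

What are you looking at on the left? It is one molecule, in which C9 and N7 share a double bond and N7 has B4 and a ring carbon as its other two partners. As drawn, N7 bears a formal plus charge and B4 a formal minus charge. The chlorine stands para to N7 on the ring. Which bonds change? H4 passes from B4 to C9: the B4-H4 bond breaks and the H4-C9 bond forms. C9-N7 drops to a single bond. And what do you have on the right? It is a neutral molecule. C9 has four single bonds, to the former H4, N7 and the two methyl groups. N7 has three single bonds and no formal charge. B4 is left with two hydrogens beside N7, and it has no formal charge either.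

Every structure stays as optimised in the gas phase; a solvent model changes the energy alone; barriers are told in electronic energy, at B3LYP-D3(BJ)/def2-SVP; a barrier is counted from the reactant at its lowest located minimum. This step's barrier stands at 25.4 kcal/mol in the gas phase and at 27.0 kcal/mol in a conductor-like polarizable continuum model of toluene, a shift of +1.6 kcal/mol with the change of medium. Across the 108 steps counted in this class, the barrier shifts by a median of +1.4 kcal/mol, in eight of ten steps by +1.0 kcal/mol to +1.8 kcal/mol; this step is one of the counted; it lies within that span. If a further step of this class is in question, the barrier in the conductor-like model of toluene is estimated as the one in the gas phase plus 1.4 kcal/mol, in most cases within 0.4 kcal/mol, the span's greatest distance from the median; the margin speaks of the shift alone and leaves open whether the continuum model is right. Taking this step as the case, 25.4 kcal/mol plus 1.4 kcal/mol is 26.8 kcal/mol; the barrier computed in the conductor-like model of toluene is 27.0 kcal/mol, so that 0.2 kcal/mol lies between the two, inside the margin; had nothing been added, 1.6 kcal/mol would lie between the two.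

How often such an estimate holds was counted on some computed cases of the class; for further cases it may hold less often.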